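`Cl[C:8]#[N+:6][O-:4].c1csc([CH:7]=[O:1])c1`

What does one chlorine on C8 do to the addition of `[O-][N+]#CCl` across the carbonyl group of `O=Cc1cccs1`?

The chloro member is drawn as `Cl[C:8]#[N+:6][O-:4].c1csc([CH:7]=[O:1])c1>>Cl[C:8]1=[N:6][O:4][C@@H:7](c2cccs2)[O:1]1`, and the hydrogen member, with a hydrogen on C8 where the chlorine stands, as `[CH:8]#[N+:6][O-:4].c1csc([CH:7]=[O:1])c1>>c1csc([C@@H:7]2[O:4][N:6]=[CH:8][O:1]2)c1`. Read the drawings atom by atom. In the reactant carrying the varied group, C8 is triply bonded to N6, N6 carries a formal positive charge, and O4 on N6 carries a formal negative charge. In the aldehyde, C7 is doubly bonded to O1 and also holds the thiophene ring, which keeps all its bonds. Two bonds form, C8-O1 and O4-C7, and O1-C7 drops to a single bond. The atoms C8, N6, O4, C7 and O1 close a five-membered ring, in which C8 is doubly bonded to N6.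

The varied group stands on C8 itself, an atom that gains a bond in this reaction, and it stays on C8 in the product. Three questions are open. How high is the barrier with each group on C8? What happens to C8-O1, the bond at the changed atom, at the saddle point? Where does each reaction end?

What follows is electronic energy at ωB97M-V/def2-TZVP on geometries from B3LYP-D3(BJ)/def2-SVP in the gas phase, with each barrier counted from the separated molecules, wherever nothing else is named. For the swap on C8, from the hydrogen member to the chloro member the barrier in electronic energy above the separated molecules at ωB97M-V/def2-TZVP//B3LYP-D3(BJ)/def2-SVP in the gas phase goes down by 6.0 kcal/mol, from 17.4 kcal/mol to 11.4 kcal/mol.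

Now the saddle points. At each of them the reacting atoms form a ring of five atoms. The group stands on C8. The bond to ask about next is C8-O1, the one that C8 makes to the aldehyde oxygen. How long is it in each member? C8-O1 at the transition state of the hydrogen member, 1.88 Å, is shorter than that bond at the transition state of the chloro member, 1.93 Å. The other new bond, O4-C7, joins two atoms that carry neither group. How do the two new bonds stand within each member? C8-O1 at the transition state of the hydrogen member, 1.88 Å, is shorter than O4-C7, 2.26 Å, and C8-O1 at the transition state of the chloro member, 1.93 Å, is shorter than O4-C7, 2.25 Å.

Turning from distances to bonding, by bond order is meant the Wiberg bond order in the IAO basis, at B3LYP-D3(BJ)/def2-SVP. How far has each new bond come in each member? The two members are about the same in the O4-C7 distance, the share of its change in bond order that C8-O1 has made and the share of its change in bond order that O4-C7 has made, all at the transition state. And the position of the saddle point along the path? The transition state is early in both members.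

Both reactions end in the five-membered ring drawn above, with chlorine or hydrogen still on C8. The reaction energy in electronic energy between the separate, relaxed molecules of the two sides at ωB97M-V/def2-TZVP//B3LYP-D3(BJ)/def2-SVP in the gas phase for the hydrogen member, -34.2 kcal/mol, is higher than that for the chloro member, -43.6 kcal/mol.

One further pair of barriers belongs beside the first. The barrier in electronic energy above the separated molecules at B3LYP-D3(BJ)/def2-SVP in the gas phase for the chloro member, 8.5 kcal/mol, is lower than that for the hydrogen member, 14.5 kcal/mol.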